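Which groups sit at the reacting atoms of `C[C@@H]1[C@@H](C(=O)N(C)C)[C@H:5]2[CH:1]=[CH:3][C@@H:4]1[N:8]=[N:9]2>>C[C@@H]1[C@@H](C(=O)N(C)C)[CH:5]=[CH:1][CH:3]=[CH:4]1.[N:8]#[N:9]`? The reacting carbons C4 and C5 each bear one hydrogen. Next to C4 stands a ring carbon with a methyl group; next to C5 stands a ring carbon with a dimethylamide group, joined through its carbonyl carbon. As drawn, from left to right, this step is a retro-Diels-Alder loss of dinitrogen from the bridged adduct of an azine and an alkene or allene.

What links C4 and C5 in the reactant, `C[C@@H]1[C@@H](C(=O)N(C)C)[C@H:5]2[CH:1]=[CH:3][C@@H:4]1[N:8]=[N:9]2`? Three bridges of two atoms each. One is N8 and N9, double-bonded to each other, with N8 on C4 and N9 on C5. One is C3 and C1, double-bonded to each other, with C3 on C4 and C1 on C5. The third is the pair of saturated ring carbons that carry the methyl and dimethylamide groups.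

Which bonds change? C4-N8 breaks and N9-C5 breaks, and N8-N9 rises to a triple bond in the departing dinitrogen, `N#N`. C1-C3 drops to a single bond, and C4-C3 and C5-C1 each rise to a double bond.

What is new in the carbon product, `C[C@H]1[CH:4]=[CH:3][CH:1]=[CH:5][C@@H]1C(=O)N(C)C`? It is a six-membered ring of carbon with two double bonds, and C4 and C5 are now alkene carbons, each bearing one hydrogen and its two ring neighbours.

The two barriers are taken from the reactant at its lowest located minimum; one level serves throughout, B3LYP-D3(BJ)/def2-SVP in the gas phase, for geometries and harmonic frequencies too; in this class one molecule passes through the saddle point. To the electronic barrier is added the change in zero-point energy, the energy that a molecule's vibrations keep even at absolute zero. This step has an electronic barrier of 6.7 kcal/mol; with zero-point energy it stands at 4.9 kcal/mol: a correction of -1.8 kcal/mol. In the 562 steps counted for this class the median correction is -1.9 kcal/mol, four in five from -2.0 kcal/mol to -1.7 kcal/mol; this step's correction lies inside that range. To estimate a further step of this class, take 1.9 kcal/mol off its electronic barrier and expect to be within 0.2 kcal/mol, as for at least four in five counted steps. 6.7 kcal/mol less 1.9 kcal/mol leaves 4.8 kcal/mol; computed: 4.9 kcal/mol; the gap, 0.1 kcal/mol, lies inside the margin.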